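Notes to self on a blind forecast and how it compares with the calculation. What the forecaster could see: the two drawn molecules, the drawn product, the list of bonds that change, and the level and medium that were asked for. What it could not see: any energy, any length, any bond order.

The structures first. Partner A is `[CH2:2]=[CH:7]/[CH:3]=[CH:6]/SC`, which bears C2, C3, C6 and C7, and partner B is `C/[CH:1]=[CH:5]/C#N`, which bears C1 and C5. The whole reaction is `CS/[CH:6]=[CH:3]/[CH:7]=[CH2:2].C/[CH:1]=[CH:5]/C#N>>CS[C@@H:6]1[CH:3]=[CH:7][CH2:2][C@@H:1](C)[C@@H:5]1C#N`. In partner A the methylthio group stands on C6, and the chain runs C6, C3, C7, C2, with C2 as the methylene end. In partner B the cyano group stands on C5 and a methyl group on C1. Two new bonds are drawn in the product: C2-C1 forms and C6-C5 forms. The product is a cyclohexene, and its one ring double bond lies between C3 and C7. The reacting atoms form a ring of six atoms at the transition state, and the arrangement is endo.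

Now the forecast. The forecaster reasoned that the methylthio group on C6 would push electron density into the four-carbon chain, so that C2 should be the most nucleophilic site. It reasoned that C1 should be the most electrophilic carbon of partner B, since C1 was thought to feel the cyano group from the neighbouring position. The strongest new interaction was therefore expected between C2 and C1, and that bond was expected to be the tighter one at the saddle point. The forecaster thought that C6-C5 would join the two carbons that carry the heteroatom groups, and it reasoned that this pairing should be the less welcome one electronically. C6-C5 was therefore expected to remain clearly more stretched. For the barrier, the forecaster argued that the sulfur group should help relative to an unsubstituted pairing, but it thought that the methyl group on C1 and the substitution at both ends of C6-C5 would push the value back up. For the position of the saddle point, the forecaster judged that both new bonds should still be some way from single-bond length, and that the chain of partner A would have given up only part of its conjugation.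

On to the calculation, geometry before energy. The optimised saddle point has C2-C1 at 2.03 Å at the transition state. The forecast of 2.12 Å for C2-C1 came out 0.09 Å too long, which counts as a hit. The other new bond appears as C6-C5 at 2.49 Å. For this second distance, the forecast of 2.52 Å for C6-C5 came out 0.03 Å too long, which counts as a hit. For reference, the finished ring has C2-C1 at 1.54 Å at the product end of the path and C6-C5 at 1.55 Å.

Next question: how far has the bonding come at that point? A definition for my later self: by bond order is meant the Wiberg bond order in the IAO basis, by charge the IAO charge, at B3LYP-D3(BJ)/def2-SVP. On that measure, C2-C1 stands at 49% of its change in bond order at the transition state, and C6-C5 stands at 25% of its change in bond order. Averaged over the pair, the two forming bonds have made 37% of their change in bond order on average. Inside partner A the calculation finds C7-C3 with a bond order of 1.42 and C2-C7 with a bond order of 1.40. On where the saddle point lies, the blind forecast that the transition state would be early holds: this is an early transition state.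

Electron flow between the two molecules is worth a line as well: partner A has given up 0.15 e of charge at the transition state.

Finally the energies. Convention for everything below: the level is ωB97M-V/def2-TZVP//B3LYP-D3(BJ)/def2-SVP in the gas phase and the energies are given in electronic energy, unless something else is named; a barrier is counted from the separated molecules. Product side, to have it on the page: the ring closure comes with a -44.3 kcal/mol reaction energy in electronic energy between the separate, relaxed molecules of the two sides at ωB97M-V/def2-TZVP//B3LYP-D3(BJ)/def2-SVP in the gas phase. On the geometry level itself the climb splits into parts: the 18.2 kcal/mol of electronic energy to distort partner A, the 14.0 kcal/mol of electronic energy to distort partner B and the electronic interaction energy of -21.1 kcal/mol between them add up to the barrier of 11.1 kcal/mol in electronic energy above the separated molecules at B3LYP-D3(BJ)/def2-SVP in the gas phase. The number that was asked for is an 18.3 kcal/mol barrier in electronic energy above the separated molecules at ωB97M-V/def2-TZVP//B3LYP-D3(BJ)/def2-SVP in the gas phase. Against that value, the blind forecast of 22.5 kcal/mol for the barrier in electronic energy above the separated molecules at ωB97M-V/def2-TZVP//B3LYP-D3(BJ)/def2-SVP in the gas phase came out 4.2 kcal/mol too high.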